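In this case the forecaster could see the structures and the bonds that change, and it could see no number from the calculation: no length, no energy, no bond order. The step as drawn is `C[Si](C)(C)CO[C:3]([N:8](C)[SiH3:4])=[O:7]>>C[Si](C)(C)CO/[C:3](=[N:8]\C)[O:7][SiH3:4]`. On the left, Si4 of the silyl group sits on N8, which also carries a methyl group and is joined to the carbonyl carbon C3. C3 holds O7 by a double bond and also bears the alkoxy oxygen of the trimethylsilylmethyl group. On the right, Si4 sits on O7, and C3 is double-bonded to N8. Si4-O7 forms and Si4-N8 breaks, while N8-C3 rises to a double bond and C3-O7 drops to a single bond. The step drawn here, read from left to right, is a 1,3-shift of a silyl group from nitrogen to oxygen.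

The forecaster pictured the silyl group swinging across to O7 with silicon bonded to both heteroatoms at once. It reasoned that silicon tolerates such a roughly five-coordinate arrangement, and it concluded that this should hold the barrier down for a bond-breaking step. The lone pair on O7 was thought to be a good nucleophile toward silicon. The nitrogen lone pair was thought to be delocalized into the carbonyl, so that loosening the bond to silicon should cost little. Both silicon-heteroatom bonds should be stretched at the transition state. The forecaster reasoned that the forming bond to O7 should be slightly shorter than the breaking bond to N8, since oxygen is smaller and would already be engaging silicon. The forecaster judged the geometry symmetric enough that the transition state should be central.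

In the calculation, the path runs in one stage. The optimised structures begin with an Si4-N8 distance of 1.78 Å at the reactant end of the path, and next comes an Si4-N8 distance of 2.02 Å at the transition state. The forecast of 2.05 Å for Si4-N8 was 0.03 Å too long, which counts as a hit. On the oxygen side, the transition state has an Si4-O7 distance of 1.92 Å. The forecast of 1.95 Å for Si4-O7 was 0.03 Å too long, which counts as a hit. The bond then settles at an Si4-O7 distance of 1.72 Å at the product end of the path.

The question of how far the bonds have come needs a convention: by bond order is meant the Wiberg bond order in the IAO basis, by charge the IAO charge, at B3LYP-D3(BJ)/def2-SVP. The charge on nitrogen stands at -0.45 e on N8 at the reactant end of the path and then at -0.39 e on N8 at the transition state. For oxygen the computed values are -0.53 e on O7 at the reactant end of the path and then -0.57 e on O7 at the transition state. Silicon carries 0.76 e on Si4 at the reactant end of the path and then 0.80 e on Si4 at the transition state. Around the central carbon, the transition state has a bond order of 1.47 for N8-C3 and a bond order of 1.22 for C3-O7. The two bonds to silicon stand at a bond order of 0.45 for Si4-O7 and a bond order of 0.45 for Si4-N8. Si4-O7 has made 62% of its change in bond order, and Si4-N8 has made 49% of its change in bond order. On average the two forming and breaking bonds stand at 55% of their change in bond order. The blind forecast that the transition state would be central holds: this is a central transition state.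

The energy of the step remains. Unless something else is named, an energy here is an electronic energy at ωB97M-V/def2-TZVP on geometries from B3LYP-D3(BJ)/def2-SVP in the gas phase, and a barrier is counted from the reactant at its lowest located minimum. The calculation arrives at a reaction energy in electronic energy between the separate, relaxed molecules of the two sides at ωB97M-V/def2-TZVP//B3LYP-D3(BJ)/def2-SVP in the gas phase that comes to 12.1 kcal/mol. For the climb to the transition state, it yields a barrier of 17.5 kcal/mol in electronic energy above the reactant at its lowest located minimum at ωB97M-V/def2-TZVP//B3LYP-D3(BJ)/def2-SVP in the gas phase. The blind forecast of 23.0 kcal/mol for the barrier in electronic energy above the reactant at its lowest located minimum at ωB97M-V/def2-TZVP//B3LYP-D3(BJ)/def2-SVP in the gas phase was 5.5 kcal/mol too high.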